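The drawn structures are `c1(ccccc1)Cc1cc(CNC([C@@H]([C@H:3](O)C(N2CCC[C@@H]2c2cc(ccc2)Cl)=O)O)=O)sc1.c1cccc2c1C([N:2]([O:1])C2=O)=O>>c1ccccc1Cc1csc(CNC([C@H](O)[C:3](O)C(=O)N2[C@@H](c3cccc(Cl)c3)CCC2)=O)c1.C1(=O)c2c(C(=O)[N:2]1[OH:1])cccc2`. On the left stand the substrate and the phthalimide oxyl. In the substrate, C3 carries H3, a hydroxyl group and an amide carbonyl group, and its remaining neighbour is a carbon that bears a second hydroxyl group. In the phthalimide oxyl, O1 sits on N2, and N2 lies in an imide ring between two carbonyl groups. On the right, C3 has lost H3 and carries the unpaired electron, while O1 bears the former H3 as a hydroxyl group on N2. The C3-H3 bond breaks and the H3-O1 bond forms.

The drawing shows a hydrogen atom transfer to the phthalimide N-oxyl radical.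

The forecaster saw the structures, the changing bonds, the method and the questions, but no number. From the structures one would expect O1 to act as an electrophilic oxygen radical. The forecaster reasoned that the hydroxyl group on C3 would donate into the developing radical centre and that the amide carbonyl would delocalise the spin. The forecaster thought that this pair should weaken the C3-H3 bond and lower the barrier. Polar stabilisation of the transition state should help as well, with charge flowing to the electrophilic oxygen. Aligning the breaking bond with the amide and hydroxyl lone pairs should cost some energy. The forecaster argued that part of the binding between the two partners should be lost at the saddle point, and that this loss should raise the barrier. The forecaster expected a nearly symmetric transition state of slightly early character, with H3-O1 slightly longer than C3-H3.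

Energies and coordinates are those of OrbMol v2, which is a neural network potential. The potential imitates ωB97M-V with def2-TZVPD. A small network trained on like steps at the potential's target DFT level corrected each electronic energy. Throughout, the scale is gas-phase electronic energy, from the two partners' complex.

This step has an 18.5 kcal/mol barrier. The blind forecast of 11.0 kcal/mol for the barrier lay 7.5 kcal/mol too low. Its energy balance comes to a -4.9 kcal/mol reaction energy, from the first minimum to the last, where the products stay together as one complex. The start is one located arrangement of the partners, in one conformer, which need not be the lowest.

Within the phthalimide oxyl, the geometries show N2-O1 measuring 1.25 Å at the reactant end, N2-O1 measuring 1.32 Å in the transition state and N2-O1 measuring 1.36 Å at the product end. On the carbon side of H3, the optimised structures have C3-H3 at 1.10 Å at the start of the path and C3-H3 measuring 1.30 Å in the transition structure. The forecast of 1.26 Å for C3-H3 lay 0.04 Å too short. On the oxygen side of H3, the corresponding structures have H3-O1 of length 0.99 Å in the path's last minimum and H3-O1 measuring 1.26 Å at the saddle point. The guess of 1.29 Å for H3-O1 turned out 0.03 Å too long. Zero-point energy is missing from the electronic energies, while a hydrogen moves in this step. A hydrogen bond that is not drawn joins the former H3 to a hydroxyl oxygen (two bonds from C3) at the end.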